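The forecaster could see the structures, the bonds that change, the level of theory and the medium, and it could see no number from the calculation. The reaction as drawn is `C[C:10](=[O:7])[C:9](C(F)(F)F)=[C:3]=[O:4].FC(F)(F)[CH:2]=[O:6]>>C[C:10]1=[C:9](C(F)(F)F)[C:3](=[O:4])[O:6][C@@H:2](C(F)(F)F)[O:7]1`. The step drawn here, read from left to right, is a [4+2] cycloaddition of an alpha-oxoketene with a carbonyl compound to a 1,3-dioxin-4-one. Partner A is `C[C:10](=[O:7])[C:9](=[C:3]=[O:4])C(F)(F)F`, which bears C3, O4, O7, C9 and C10, and partner B is `[O:6]=[CH:2]C(F)(F)F`, which bears C2 and O6.

In partner A, C3 is the ketene carbon, doubly bonded to O4 and to C9. C9 carries a trifluoromethyl group and is joined to C10, the carbonyl carbon of the acetyl group, whose oxygen is O7. In partner B, C2 is the aldehyde carbon, joined to O6 and to a trifluoromethyl group. Two bonds form, O7-C2 and C3-O6. C10-C9 rises to a double bond, while O7-C10, C9-C3 and C2-O6 each drop to a single bond. The ring of the product has six atoms.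

The forecaster reasoned that C3 would be the most electrophilic site, because the trifluoromethyl and acetyl groups on C9 should pull electron density away from it. It thought that the trifluoromethyl group would weaken O6 as a nucleophile, but that O6 could still add to C3. The forecaster expected O7 to close onto C2 as the second bond, and it reasoned that the trifluoromethyl group would make C2 strongly electrophilic. The forecaster argued that the poorer nucleophile and the better electrophile would roughly offset each other in the barrier. It expected the attack of O6 on C3 to lead, so C3-O6 should be the shorter bond at the transition state and O7-C2 should still be long. The forecaster concluded from both bonds and from the distortion of partner A that the transition state would be central.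

The energy of the step is the next question. What follows is electronic energy at ωB97M-V/def2-TZVP on geometries from B3LYP-D3(BJ)/def2-SVP in the gas phase wherever nothing else is named, with each barrier counted from the complex of the two partners. The calculation gives a 9.2 kcal/mol barrier in electronic energy above the complex of the two partners at ωB97M-V/def2-TZVP//B3LYP-D3(BJ)/def2-SVP in the gas phase. The blind forecast of 14.0 kcal/mol for the barrier in electronic energy above the complex of the two partners at ωB97M-V/def2-TZVP//B3LYP-D3(BJ)/def2-SVP in the gas phase was 4.8 kcal/mol too high. The path ends at the product, with a reaction energy of -25.8 kcal/mol in electronic energy between the minima at the two ends of the path at ωB97M-V/def2-TZVP//B3LYP-D3(BJ)/def2-SVP in the gas phase.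

What goes into the climb? Each partner pays to take up its shape at the saddle point, and the electronic distortion energy of partner A at B3LYP-D3(BJ)/def2-SVP in the gas phase, 12.5 kcal/mol, is larger than that of partner B, 4.7 kcal/mol. Against that cost stands an electronic interaction energy of -19.6 kcal/mol between the two distorted partners at the transition state at B3LYP-D3(BJ)/def2-SVP in the gas phase. The frontier orbitals of the two molecules come next, with the HOMO of partner A at -7.6 eV at B3LYP-D3(BJ)/def2-SVP and the LUMO of partner B at -2.2 eV at B3LYP-D3(BJ)/def2-SVP. Of the two possible pairings, the gap from the HOMO of partner A to the LUMO of partner B at B3LYP-D3(BJ)/def2-SVP, 5.4 eV, is smaller than the gap from the HOMO of partner B to the LUMO of partner A at B3LYP-D3(BJ)/def2-SVP, 6.0 eV. The bond orders are of Wiberg's kind, in the IAO basis and the charges are IAO charges, at B3LYP-D3(BJ)/def2-SVP. Charge passes between the molecules: partner A has given up 0.07 e of charge at the transition state, and partner B has taken up 0.07 e of charge at the transition state.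

Now the geometry of the two new bonds. The closure onto the aldehyde carbon ends at an O7-C2 distance of 1.41 Å at the product end of the path, and the saddle point has an O7-C2 distance of 2.00 Å at the transition state. The forecast of 2.25 Å for O7-C2 was 0.25 Å too long. At the ketene carbon, the path ends at a C3-O6 distance of 1.39 Å at the product end of the path, and the optimised saddle point carries a C3-O6 distance of 2.12 Å at the transition state. The forecast of 1.85 Å for C3-O6 was 0.27 Å too short. The forecast that C3-O6 would lead does not hold: O7-C2 is the shorter of the two bonds at the transition state.

How far has the bonding changed at that point? Along the chain of partner A the computed structure has C10-C9 with a bond order of 1.18, O7-C10 with a bond order of 1.60 and C9-C3 with a bond order of 1.38. The carbonyl of partner B appears as C2-O6 with a bond order of 1.66, and the remaining carbonyl of partner A as C3-O4 with a bond order of 2.14. The two new bonds appear as O7-C2 with a bond order of 0.27 and C3-O6 with a bond order of 0.19. Counted over the whole path, the two forming bonds have made 23% of their change in bond order on average. The blind forecast that the transition state would be central does not hold: the saddle point is early.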